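`c1ccc(C/[CH:6]=[S+:7]/[O-:9])cc1.FC(F)(F)[C:4]#[CH:3]`

Study notes, sulfine step. C6 carries a benzyl group and a hydrogen and is doubly bonded to S7, which bears the formal plus charge and holds O9 with the formal minus charge. In the alkyne, C4 carries the trifluoromethyl group and C3 is the terminal carbon with its hydrogen. The step as drawn: `c1ccc(C/[CH:6]=[S+:7]/[O-:9])cc1.FC(F)(F)[C:4]#[CH:3]>>FC(F)(F)[C:4]1=[CH:3][O:9][S:7][C@@H:6]1Cc1ccccc1`. As drawn, from left to right, this step is a 1,3-dipolar cycloaddition of a sulfine (a thiocarbonyl oxide) to an alkyne. C6-C4 and O9-C3 are the two new bonds, C6-S7 drops to a single bond, and C4-C3 ends as a double bond. The product is a five-membered ring of O9, S7, C6, C4 and C3, with the benzyl group on C6.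

From the structures the forecaster reasoned that the trifluoromethyl group makes the alkyne a good partner for the sulfine. It reasoned that the triple bond must bend and that the benzyl group adds a cost with no conjugation to help. The forecaster expected a barrier in the upper part of the range for this class. For the reaction energy the forecaster reasoned that the weak carbon-sulfur pi bond and a second pi bond are traded for a carbon-oxygen and a carbon-carbon sigma bond. It thought the product would carry a weak sulfur-oxygen single bond and would lose the stabilisation of the dipole. The forecaster expected a moderate release of energy and no large one.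

What follows is electronic energy at ωB97M-V/def2-TZVP on geometries from B3LYP-D3(BJ)/def2-SVP in the gas phase wherever nothing else is named, with each barrier counted from the separated molecules. The calculation places the saddle point at a barrier of 15.8 kcal/mol in electronic energy above the separated molecules at ωB97M-V/def2-TZVP//B3LYP-D3(BJ)/def2-SVP in the gas phase. On the height of the climb, the blind forecast of 20.0 kcal/mol for the barrier in electronic energy above the separated molecules at ωB97M-V/def2-TZVP//B3LYP-D3(BJ)/def2-SVP in the gas phase came out 4.2 kcal/mol too high.

Now through the kinds of energy for this same saddle point. Next comes a barrier of 16.8 kcal/mol in electronic energy with zero-point energy above the separated molecules at ωB97M-V/def2-TZVP//B3LYP-D3(BJ)/def2-SVP in the gas phase. Enthalpy stands at a barrier of 16.4 kcal/mol in enthalpy above the separated molecules at ωB97M-V/def2-TZVP//B3LYP-D3(BJ)/def2-SVP in the gas phase. Turning to free energy, the saddle point sits at a barrier of 29.0 kcal/mol in free energy (harmonic, 1 atm) above the separated molecules at ωB97M-V/def2-TZVP//B3LYP-D3(BJ)/def2-SVP in the gas phase.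

Treating low modes after Grimme means that each vibration's entropy lies between that of a harmonic oscillator and that of a free rotor, the softer the vibration the closer to the rotor, while zero-point energy and enthalpy stay harmonic. With that treatment the saddle point stands at a barrier of 30.1 kcal/mol in free energy (low modes after Grimme, 1 atm) above the separated molecules at ωB97M-V/def2-TZVP//B3LYP-D3(BJ)/def2-SVP in the gas phase. With the standard state changed, the harmonic entry comes to a barrier of 27.1 kcal/mol in free energy (harmonic, 1 M) above the separated molecules at ωB97M-V/def2-TZVP//B3LYP-D3(BJ)/def2-SVP in the gas phase. The entry with the Grimme treatment comes to a barrier of 28.2 kcal/mol in free energy (low modes after Grimme, 1 M) above the separated molecules at ωB97M-V/def2-TZVP//B3LYP-D3(BJ)/def2-SVP in the gas phase.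

Now where the step leads. The step has a reaction energy of -61.2 kcal/mol in electronic energy between the separate, relaxed molecules of the two sides at ωB97M-V/def2-TZVP//B3LYP-D3(BJ)/def2-SVP in the gas phase. The blind forecast of -28.0 kcal/mol for the reaction energy in electronic energy between the separate, relaxed molecules of the two sides at ωB97M-V/def2-TZVP//B3LYP-D3(BJ)/def2-SVP in the gas phase came out 33.2 kcal/mol too high. The path has a reaction energy of -55.6 kcal/mol in electronic energy between the minima at the two ends of the path at ωB97M-V/def2-TZVP//B3LYP-D3(BJ)/def2-SVP in the gas phase. The same path shows a reaction energy of -65.8 kcal/mol in electronic energy between the minima at the two ends of the path at B3LYP-D3(BJ)/def2-SVP in the gas phase.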